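`C/[CH:1]=[CH:8]\[C:5](O)=[N:3]/O`

A methyl group and a hydrogen sit on C1, at one end of the open chain. C8, next to it, bears one hydrogen. C5 bears a hydroxyl group, and N3, at the other end of the chain, bears a second hydroxyl group. The reaction as drawn is `C/[CH:1]=[CH:8]\[C:5](O)=[N:3]/O>>C[C@H:1]1[N:3](O)[C:5](O)=[CH:8]1`. C1 and N3 are joined in the drawn product, and their new bond C1-N3 closes the ring. The ring of the product holds four atoms. C5-C8 rises to a double bond, C8-C1 drops to a single bond, and C5-N3 drops to a single bond. The two hydroxyl groups stay on C5 and N3, and C1 becomes a stereocentre that carries the methyl group.

From the structures one would expect the closure of an open conjugated chain into so small a ring to be costly. The forecaster reasoned that C1 and N3 would have to approach across a long distance. It reasoned that the chain would have to bend and that the end groups would have to rotate out of the plane. The forecaster concluded that the transition state would resemble the product ring more than the open reactant, and it judged the transition state to be late. The forecaster thought that the reaction would cost energy overall and that this cost would push the saddle toward the product as well. The forecaster assumed a typical four-membered electrocyclic closure as the reference for the barrier. It reasoned that the hydroxyl group on C5 and the nitrogen end would lower that barrier slightly. The forecaster inferred a path in one stage through one transition state, with one bond-forming event and no intermediate.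

Unless something else is named, an energy here is an electronic energy at B3LYP-D3(BJ)/def2-SVP in the gas phase, and a barrier is counted from the minimum at the reactant end of the path. Bond orders are Wiberg bond orders in the IAO basis. On the climb, C1 and N3 are the atoms to watch: 27% into the stretch of the path in which the bonds change, the electronic energy at B3LYP-D3(BJ)/def2-SVP in the gas phase stands at 61.3 kcal/mol above the minimum at the reactant end of the path; C1-N3 is 2.40 Å long (bond order 0.25). Where does the transition state lie? The transition state lies at 47% of the stretch of the path in which the bonds change. The blind forecast that the transition state would be late does not hold: judged by how far the bond change has come at the transition state, 53% (under 40% early, over 60% late), the transition state is central; the per cent of the stretch says where it lies on the way, which is another measure. How high does the transition state stand? The calculation gives a barrier in electronic energy above the minimum at the reactant end of the path at ωB97M-V/def2-TZVP//B3LYP-D3(BJ)/def2-SVP in the gas phase that comes to 69.7 kcal/mol. Beside it stands a barrier in electronic energy above the minimum at the reactant end of the path at B3LYP-D3(BJ)/def2-SVP in the gas phase that comes to 68.3 kcal/mol. The blind forecast of 41.0 kcal/mol for the barrier in electronic energy above the minimum at the reactant end of the path at B3LYP-D3(BJ)/def2-SVP in the gas phase lies 27.3 kcal/mol under the calculated value.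

On the descent, C1-N3 is the bond to read again: 97% into the stretch of the path in which the bonds change, the electronic energy at B3LYP-D3(BJ)/def2-SVP in the gas phase stands at 40.6 kcal/mol above the minimum at the reactant end of the path; C1-N3 is 1.72 Å long (bond order 0.86). The point at 97% of that stretch is not the path's end: its energy stands 16.9 kcal/mol above the minimum at the product end of the path. The step as a whole has a reaction energy of 23.7 kcal/mol in electronic energy between the minima at the two ends of the path at B3LYP-D3(BJ)/def2-SVP in the gas phase. How does the whole path run? The blind forecast that the path would run in one stage holds: the path runs in one stage.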